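`Clc1ccc(/[CH:3]=[CH:9]\[CH2:5][SiH3:7])cc1`

Si7-C3 forms and Si7-C5 breaks: the silyl group leaves C5 and comes to rest on C3, at the other end of the three-carbon chain. In the same step, C5-C9 rises to a double bond and C9-C3 drops to a single bond. Written with labels on the reacting atoms, the whole change is `Clc1ccc(/[CH:3]=[CH:9]\[CH2:5][SiH3:7])cc1>>Clc1ccc([C@@H:3]([SiH3:7])[CH:9]=[CH2:5])cc1`.

The starting material is `[SiH3:7][CH2:5]/[CH:9]=[CH:3]\c1ccc(Cl)cc1`. Its silicon, Si7, carries three hydrogens and is joined to the chain through C5, a methylene carbon with two hydrogens of its own. C5 is attached to C9, and C9 and C3 are the two carbons of the alkene, each with one hydrogen. As drawn, the alkene is cis: the aryl ring on C3 and the methylene carbon C5 stand on the same side of it. The aryl ring is a benzene ring with a chlorine atom para to C3. Neither the ring nor the chlorine has a bond among those that change.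

The product is `[CH2:5]=[CH:9][C@H:3]([SiH3:7])c1ccc(Cl)cc1`. C3 now holds four different groups: its hydrogen, the aryl ring, the silyl group with its three hydrogens, and a vinyl group made of C9 and C5. C3 is therefore a stereocentre, and the product is drawn as one enantiomer. C9 keeps its one hydrogen and is the inner carbon of the new alkene, while C5 is its methylene end, with the two hydrogens it started with. Where the starting material has its double bond right next to the aryl ring, the product has the saturated carbon C3 between the ring and the double bond.

This reaction's class has a card, which rests on 33 reactions of our own computing; each is, as drawn, a 1,3-silyl shift of an allylsilane, and has a path that joins its two ends; all of them start from an (E)- or (Z)-3-substituted allylsilane with three hydrogens on silicon, an (E)-3-substituted allyldimethylsilane, or an (E)-crotylsilane with two hydrogens and an aryl or tert-butyl group on silicon; of this reaction the same holds, and the card was counted without it. The level is ωB97M-V/def2-TZVP//B3LYP-D3(BJ)/def2-SVP in the gas phase, the energies are electronic, and a barrier counts from the minimum at the reactant end of the path. On the card the middle eight tenths of the barriers run from 45.4 kcal/mol to 49.9 kcal/mol, around a median of 47.1 kcal/mol: that median is the estimate for this reaction. As an estimate for a member left out, the median of the others has a mean absolute error of 1.8 kcal/mol; for 76% of the members it lies within two kcal/mol. This reaction's calculated barrier is 47.6 kcal/mol. That lies inside the span of the card's middle eight tenths. The estimate missed by 0.5 kcal/mol, too low; that is smaller than the card's mean error of 1.8 kcal/mol. At the saddle point, for Si7-C3 eight of ten of the card's reactions have 2.29 Å to 2.40 Å; their median, the estimate, is 2.36 Å, and the calculation gives 2.40 Å, 0.04 Å from it; for Si7-C5 eight of ten of the card's reactions have 2.33 Å to 2.49 Å; their median, the estimate, is 2.37 Å, and the calculation gives 2.42 Å, 0.05 Å from it. By how far its bonds have changed, this is a central transition state.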